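`[Pd:6]([CH2:5][CH2:3]c1c(c(Cl)ccc1)[C@@H]1N(c2nc(C)ccc2)C(CS1)=S)(<-[P:2](C(C)(C)C)(C(C)(C)C)c1c(cccc1)-c1ccccc1)[Br:1]`

My organic partner is a two-carbon chain, tied to Pd6 through C5. C3 sits next along the chain and bears an aryl ring. On that ring the neighbouring position holds a five-membered ring with sulfur, nitrogen and a thione, and chlorine sits one place further along. A methylpyridyl group hangs on the nitrogen of the five-membered ring. I write the step down.

`[Pd:6]([CH2:5][CH2:3]c1c(c(Cl)ccc1)[C@@H]1N(c2nc(C)ccc2)C(CS1)=S)(<-[P:2](C(C)(C)C)(C(C)(C)C)c1c(cccc1)-c1ccccc1)[Br:1]>>[PdH:6]<-1([Br:1])(<-[CH2:5]=[CH:3]1c1cccc(Cl)c1[C@H]1SCC(N1c1nc(C)ccc1)=S)<-[P:2](C(C)(C)C)(c1c(-c2ccccc2)cccc1)C(C)(C)C`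

What happens here is the loss of a beta hydrogen from a palladium alkyl to the metal. I note my tools. The neural network potential OrbMol v2 supplied both geometries and energies. Now the drawing. Arrows in the drawing mark atoms through which ligands lend electrons to the metal, and neighbouring carbons with arrows are held side-on as one unit. In the starting complex Pd6 carries a biphenylyl di-tert-butylphosphine and bromide. Though it is not drawn, at the start H3 and C3 are already held by Pd6, an agostic contact. In the drawing Pd6-H3 forms while C3-H3 breaks; C3 joins Pd6 as part of the bound alkene. On Pd6, C5 lies opposite P2 at the start and the former H3 opposite Br1 at the end, and no rearranged form was calculated.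

The forecaster saw a note on the starting form, the drawing and the kind of step, and no number. The forecaster reasoned that the leaning carbon-hydrogen bond had already paid much of the cost of bringing H3 to Pd6, leaving only a short slide from C3 onto the metal while C3 and C5 settled into a side-on hold, a motion that usually costs little on a neutral palladium centre with an open site. With C5 opposite P2, H3 lay roughly opposite the bromide, a weak director that did not oppose the incoming hydride and whose lone pairs kept the metal rich enough to push electrons into the carbon-hydrogen antibonding orbital. The bulk of the phosphine held the coordination low, and any weak contact from its biphenyl arm was judged to steady start and saddle point alike, with little net effect. The aryl group on C3 helped by conjugating with the emerging alkene and tolerating positive character at C3, yet the chlorine and the sulfur ring crowding that aryl group resisted the twist conjugation needed, and together with the lost agostic hold this kept the barrier from vanishing. The forecaster settled on a small but real barrier and a saddle point fairly late in hydrogen transfer, with Pd6-H3 almost a full hydride bond, a little longer than its final value, and C3-H3 clearly stretched.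

Now I read the calculation. C3-H3 is 1.18 Å in the starting form and 1.66 Å at the top of the barrier. At the top of the barrier Pd6-H3 is 1.56 Å, in the final form 1.52 Å. Pd6-C3 moves from 2.38 Å in the starting form to 2.29 Å at the top of the barrier. At the top of the barrier Pd6-C5 comes to 2.12 Å; it is 2.01 Å in the starting form and 2.32 Å in the final form. At the top of the barrier C5-C3 measures 1.40 Å; it is 1.49 Å in the starting form and 1.36 Å in the final form. Pd6-P2 runs from 2.43 Å through 2.37 Å at the top of the barrier to 2.29 Å. At the top of the barrier Pd6-Br1 is 2.53 Å; it is 2.47 Å in the starting form and 2.57 Å in the final form. At the top of the barrier the angle P2-Pd6-H3 is 88°, in the final form 74°. I hold the hydrogen against the forecast. The guess of 1.62 Å for Pd6-H3 in the transition structure came out 0.06 Å too long. For C3-H3 at the saddle the forecast came to 1.50 Å, 0.16 Å too short. OrbMol v2 approximates ωB97M-V/def2-TZVPD, and a small network taught at this level on similar steps corrected the electronic energies. I turn to the energies. Gas-phase electronic energy is meant, counted from the starting form. I read a 3.9 kcal/mol barrier. The path was followed from a single starting conformer. The guess for the barrier, 5.5 kcal/mol, proved 1.6 kcal/mol too high. End minus start comes to 0.2 kcal/mol, and the two count as level. The electronic energies contain no zero-point energy, while a hydrogen moves in this step.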